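`[CH3:4][OH:7].C/[N:9]=[CH:5]/c1cccnc1`

C4 carries three hydrogens and the hydroxyl oxygen O7; C5 carries one hydrogen and a pyridine ring, and N9, doubly bonded to C5, carries a methyl group: `[CH3:4][OH:7].C/[N:9]=[CH:5]/c1cccnc1>>[CH2:4]=[O:7].C[NH:9][CH2:5]c1cccnc1`. The step drawn here, read from left to right, is an uncatalysed transfer of two hydrogens from an alcohol to an imine.

What stands on each side? On the left are methanol, `CO`, and the imine `C/[N:9]=[CH:5]/c1cccnc1`, whose pyridine ring is joined to C5 with one ring carbon between that junction and the ring nitrogen. On the right are formaldehyde, `C=O`, and the amine `CNCc1cccnc1`.

Which bonds are new, and which are gone? H4 passes from C4 to C5: H4-C4 breaks and H4-C5 forms. H7 passes from O7 to N9: O7-H7 breaks and H7-N9 forms.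

What do the reacting atoms carry on the product side? C4-O7 rises to a double bond, with two hydrogens on C4 and C4 as the sole partner of O7. C5-N9 drops to a single bond. C5 then carries two hydrogens, the pyridine ring and N9, while N9 carries the former H7, the methyl group and C5.

The two levels differ in how the energy is computed, not in the structures: the geometries are those of B3LYP-D3(BJ)/def2-SVP; the comparison is of electronic energies in the gas phase; reaction energies are differences between the separate, relaxed molecules of the two sides. From B3LYP-D3(BJ)/def2-SVP to ωB97M-V/def2-TZVP this step's reaction energy goes from 2.8 kcal/mol to 3.3 kcal/mol; that is a shift of +0.5 kcal/mol. For this class (168 counted steps), the shift has its median at +1.7 kcal/mol; +0.2 kcal/mol to +2.8 kcal/mol holds eight of ten; this step is among those counted and lies inside that span. With a further step of this class in hand, add 1.7 kcal/mol to its reaction energy at B3LYP-D3(BJ)/def2-SVP to estimate the one at ωB97M-V/def2-TZVP, usually to within 1.5 kcal/mol, that span's farthest reach from its median; the margin tells how well the one level can stand in for the other in this class, not how accurate either is. This step by the rule: 2.8 kcal/mol plus 1.7 kcal/mol comes to 4.5 kcal/mol; at ωB97M-V/def2-TZVP the calculation gives 3.3 kcal/mol, 1.2 kcal/mol away, inside the margin.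

How often such an estimate holds was counted on some computed cases of the class; for further cases it may hold less often.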